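Start with the ring of atoms in which the bonds change, and read it off the reaction as drawn: `C[C:8]#[N+:1][O-:3].C[C@@H](Br)[CH:6]=[O:7]>>C[C@@H](Br)[C@H:6]1[O:3][N:1]=[C:8](C)[O:7]1`. As drawn, from left to right, this step is a 1,3-dipolar cycloaddition of a nitrile oxide to a carbonyl group. What do you have on the left? `C[C:8]#[N+:1][O-:3]` is the nitrile oxide: C8 is triple-bonded to N1, N1 is bonded to O3, N1 has a plus charge, O3 has a minus charge, and a methyl group sits on C8. Its partner, `C[C@@H](Br)[CH:6]=[O:7]`, is an aldehyde with a double bond between C6 and O7; C6 carries a hydrogen and a stereocentre bearing bromine and a methyl group. And on the right? You have one molecule, `C[C:8]1=[N:1][O:3][C@H:6]([C@@H](C)Br)[O:7]1`, whose ring runs C6, O3, N1, C8, O7 and back to C6. Which bonds are new? C8-O7 forms, and O3-C6 forms. Which are gone? The drawing loses no link between two atoms outright, but C8-N1 drops to a double bond and O7-C6 drops to a single bond. You will also see that the charges on N1 and O3 are gone, and that C6 is a stereocentre in the product, bonded to the bromine-bearing carbon. Energies, geometries and harmonic frequencies alike come from B3LYP-D3(BJ)/def2-SVP, gas phase; for both reaction energies the reactant side's energy is taken off the product side's: a difference between the separate, relaxed molecules of the two sides; throughout this class two molecules become one; the free energies refer to 298.15 K and to ideal gases at 1 atm each; by the entropy term is meant minus the temperature times the step's change of entropy: plus where entropy falls, minus where it rises. For this step the calculation gives a reaction energy of -34.7 kcal/mol in electronic energy and of -17.9 kcal/mol in free energy: its correction is +16.8 kcal/mol. +14.0 kcal/mol is the entropy term by itself: two freely moving molecules have become one, which trades translation and rotation for vibration; zero-point energy and thermal enthalpy make up the other +2.8 kcal/mol of the correction. Across all classes, over 30,148 computed steps in which two molecules become one (none larger than 28 non-hydrogen atoms), the correction has a median of +18.1 kcal/mol, and four in five lie between +16.0 kcal/mol and +19.8 kcal/mol; a step of an unknown class can go by the rule by the count of molecules: add 18.1 kcal/mol to its electronic reaction energy, with a margin of 2.1 kcal/mol. That count is mostly of cycloadditions, though, and a whole class of any kind can lie outside its margin, often at about 15 kcal/mol. Narrowed to this class (75 counted steps) the median correction is +17.4 kcal/mol and four in five fall between +16.2 kcal/mol and +18.4 kcal/mol; this step lies inside that range. With the class known, add 17.4 kcal/mol to a further step's electronic reaction energy to get the one in free energy, with a margin of 1.2 kcal/mol (that range's widest reach from the median: at least four in five of the counted corrections are inside that margin); it is the correction's spread that the margin measures: how accurate the reaction energy is at this level is another matter. On this step the rule by the count of molecules gives -16.6 kcal/mol against -17.9 kcal/mol computed: 1.3 kcal/mol apart, inside the count's margin of 2.1 kcal/mol. The class's rule yields -34.7 kcal/mol plus 17.4 kcal/mol, that is -17.3 kcal/mol, and leaves 0.6 kcal/mol to the computed -17.9 kcal/mol: inside the class's margin of 1.2 kcal/mol; the nearer estimate is the class's. On the same geometries the more reliable ωB97M-V/def2-TZVP gives this step an electronic reaction energy of -42.6 kcal/mol.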